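Study notes on one step, for later.

Start at the reactant end, every bond still as drawn, with the two molecules `CCC(=[N+]=[N-])C(=O)OC` and `C#CCC#N`. The whole step, labels included: `CC[C:1](C(=O)OC)=[N+:8]=[N-:7].N#CC[C:6]#[CH:4]>>CC[C@:1]1(C(=O)OC)[N:8]=[N:7][C:6](CC#N)=[CH:4]1`. As drawn, from left to right, this step is a 1,3-dipolar cycloaddition of a diazo compound to an alkyne.

In the diazo compound, C1 carries an ethyl group and a methyl ester group and is doubly bonded to N8, which holds the formal plus charge; N8 is doubly bonded in turn to N7, which holds the formal minus charge. In the alkyne, C4 is the terminal carbon with its hydrogen, and C6 is the inner carbon, triply bonded to C4 and carrying a cyanomethyl group.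

Two bonds form: C1-C4 and N7-C6. Read around the drawn product, `CC[C@@:1]1(C(=O)OC)[CH:4]=[C:6](CC#N)[N:7]=[N:8]1`, and C1, N8, N7, C6 and C4 make a ring of five atoms, with C1 holding four single bonds. On that drawing C1-N8 drops to a single bond, C4-C6 is a double bond in place of a triple one, and both formal charges are gone.

Three things stay open: how high the barrier is, where the transition state lies and how far the bond changes have come there.

The setting, unless another is named: electronic energy, B3LYP-D3(BJ)/def2-SVP, the gas phase, with a barrier measured from the complex of the two partners. The bond orders are of Wiberg's kind, in the IAO basis.

Look at C1-C4 and N7-C6: 25% of the way along the stretch of the path in which the bonds change, the electronic energy at B3LYP-D3(BJ)/def2-SVP in the gas phase lies 18.1 kcal/mol above the complex of the two partners; C1-C4 measures 2.31 Å (bond order 0.21), N7-C6 measures 2.36 Å (0.18).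

Where does the transition state lie? 33% of the stretch of the path in which the bonds change lies before the transition state. At the transition state the five reacting atoms form a ring, and the ester carbonyl on C1 is s-trans, its oxygen on the side of its bond to C1 away from the double bond C1-N8.

How high is the barrier there? The calculation gives a 19.0 kcal/mol barrier at B3LYP-D3(BJ)/def2-SVP in the gas phase, in electronic energy, above the complex of the two partners. Beside it stands a 20.2 kcal/mol barrier at ωB97M-V/def2-TZVP//B3LYP-D3(BJ)/def2-SVP in the gas phase, in electronic energy, above the complex of the two partners.

How far have the bond changes come at that point? Judged by how far the bond changes have come at the transition state, 27% on average (under 40% early, over 60% late), the transition state is early; the per cent of the stretch says where it lies on the way, which is another measure. Along the path the bonds change in one stage.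

Next stop on the path, with the same atom pairs in view, C1-C4 and N7-C6: 77% of the way along the stretch of the path in which the bonds change, the electronic energy at B3LYP-D3(BJ)/def2-SVP in the gas phase lies 11.1 kcal/mol below the complex of the two partners; C1-C4 measures 1.71 Å (bond order 0.87), N7-C6 measures 1.82 Å (0.78).

The point at 77% of that stretch is not the path's end: its energy stands 30.7 kcal/mol above the minimum at the product end of the path. The step has a -41.8 kcal/mol reaction energy at B3LYP-D3(BJ)/def2-SVP in the gas phase, in electronic energy, between the minima at the two ends of the path.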